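The bonds to be made and broken are read from the labels of the reaction as drawn: `C1CC1[C:9]#[N+:1][O-:7].CC[C:3]#[C:6]C>>CC[c:3]1[o:7][n:1][c:9](C2CC2)[c:6]1C`. The step drawn here, read from left to right, is a 1,3-dipolar cycloaddition of a nitrile oxide to an alkyne. On the product side, C9-C6 and O7-C3 are new, and no bond between labelled atoms is gone. C9-N1 and C6-C3 are each drawn as triple bonds among the reactants and stand as ring bonds in the product. The reactant side holds two molecules. The nitrile oxide `[O-:7][N+:1]#[C:9]C1CC1` is a chain of the three labelled atoms C9, N1 and O7, with a formal positive charge on N1 and a formal negative charge on O7. C9 carries a cyclopropyl group, a ring of three carbons. The alkyne `C[C:6]#[C:3]CC` has its triple bond between C3 and C6. C3 bears an ethyl group and C6 a methyl group. The single product `CC[c:3]1[o:7][n:1][c:9](C2CC2)[c:6]1C` is an isoxazole, a ring of five atoms in the sequence O7, N1, C9, C6, C3, and it carries no formal charge. In this ring, the ethyl group stands on C3 beside O7, the methyl group on C6, and the cyclopropyl group on C9 beside N1. Electronic energies in the gas phase are used throughout; the geometries come from B3LYP-D3(BJ)/def2-SVP and stay the same at both levels; by reaction energy is meant the difference between the separate, relaxed molecules of the two sides. For this step the calculation gives a reaction energy of -73.1 kcal/mol at B3LYP/def2-SVP and of -80.2 kcal/mol at B3LYP-D3(BJ)/def2-SVP: a shift of -7.1 kcal/mol. Among the 231 steps counted for this class, shifts run from -8.5 kcal/mol to -5.4 kcal/mol in eight cases of ten, with a median of -7.0 kcal/mol; among those counted, this step lies inside that span. With a further step of this class in hand, the reaction energy at B3LYP-D3(BJ)/def2-SVP is estimated as the one at B3LYP/def2-SVP less 7.0 kcal/mol, usually to within 1.6 kcal/mol, as far as that span reaches from the median; what the margin covers is the shift's spread among the counted steps, not the error of either level. This step by the rule: -73.1 kcal/mol less 7.0 kcal/mol comes to -80.1 kcal/mol; the calculation at B3LYP-D3(BJ)/def2-SVP has -80.2 kcal/mol; the difference, 0.1 kcal/mol, is inside the margin.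

How often such an estimate holds was counted on some computed cases of the class; for further cases it may hold less often.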